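Start with the groups around the reacting atoms in the step as drawn, `CC[C:9](=[O:8])/[CH:1]=[C:7](/C)[O:4][C:3](=O)COC(C)=O>>CC/[C:9]([O:8][C:3](=O)COC(C)=O)=[CH:1]/[C:7](C)=[O:4]`. What sits on C7 on the left? A methyl group, the double bond to C1, and O4, which carries the acyl group with C3 as its carbonyl carbon. C9 carries an ethyl group and the carbonyl oxygen O8. C3 also bears a methylene group, and that methylene carries an acetyloxy group. On the right the same acyl group sits on O8, C1 is double-bonded to C9, and O4 is the carbonyl oxygen on C7.

The step drawn here, read from left to right, is a 1,5-shift of an acyl group between the two oxygens of an enol ester of a 1,3-dicarbonyl compound.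

Which bonds change? O8-C3 forms and O4-C3 breaks. C9-C1 rises to a double bond, C1-C7 drops to a single bond, C7-O4 rises to a double bond and O8-C9 drops to a single bond.

What would you expect from these structures? The forecaster pictured O8 attacking C3 and a roughly tetrahedral C3 bound to both oxygens at the saddle point. The forecaster reasoned that a gas-phase step without proton or solvent assistance should still cost a good deal of energy. It expected the substituted methylene next to C3 to make that carbonyl more electrophilic and to bring the barrier somewhat below that of an uncatalysed ester exchange. The forecaster reasoned that both sides were enol esters of one diketone that differed only in where methyl and ethyl stood. It expected the effects of that swap to nearly cancel and guessed a very slightly uphill step.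

So how high is the barrier? Energies are given in electronic energy at ωB97M-V/def2-TZVP//B3LYP-D3(BJ)/def2-SVP in the gas phase, unless something else is named, and a barrier is counted from the reactant at its lowest located minimum. The calculation gives a barrier in electronic energy above the reactant at its lowest located minimum at ωB97M-V/def2-TZVP//B3LYP-D3(BJ)/def2-SVP in the gas phase that comes to 16.6 kcal/mol. The blind forecast of 27.0 kcal/mol for the barrier in electronic energy above the reactant at its lowest located minimum at ωB97M-V/def2-TZVP//B3LYP-D3(BJ)/def2-SVP in the gas phase came out 10.4 kcal/mol too high.

Now walk through the kinds of energy. Take zero-point energy on board and you have a barrier in electronic energy with zero-point energy above the reactant at its lowest located minimum at ωB97M-V/def2-TZVP//B3LYP-D3(BJ)/def2-SVP in the gas phase that comes to 16.2 kcal/mol. Enthalpy gives a barrier in enthalpy above the reactant at its lowest located minimum at ωB97M-V/def2-TZVP//B3LYP-D3(BJ)/def2-SVP in the gas phase that comes to 15.8 kcal/mol.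

The free energy of activation is the free-energy difference between the saddle point and the reactant, the quantity that enters the rate of a step. The harmonic treatment yields a barrier in free energy (harmonic, 1 atm) above the reactant at its lowest located minimum at ωB97M-V/def2-TZVP//B3LYP-D3(BJ)/def2-SVP in the gas phase that comes to 16.5 kcal/mol. Treat the low modes after Grimme and you find a barrier in free energy (low modes after Grimme, 1 atm) above the reactant at its lowest located minimum at ωB97M-V/def2-TZVP//B3LYP-D3(BJ)/def2-SVP in the gas phase that comes to 16.6 kcal/mol. And the standard state? The harmonic treatment now has a barrier in free energy (harmonic, 1 M) above the reactant at its lowest located minimum at ωB97M-V/def2-TZVP//B3LYP-D3(BJ)/def2-SVP in the gas phase that comes to 16.5 kcal/mol. The low modes after Grimme have a barrier in free energy (low modes after Grimme, 1 M) above the reactant at its lowest located minimum at ωB97M-V/def2-TZVP//B3LYP-D3(BJ)/def2-SVP in the gas phase that comes to 16.6 kcal/mol.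

What if you keep the geometries and change the level? Keeping the structures of the saddle point and of the minima on both sides as B3LYP-D3(BJ)/def2-SVP gave them, the barrier in electronic energy above the reactant at its lowest located minimum in the gas phase is 14.9 kcal/mol at B3LYP-D3(BJ)/def2-SVP, 14.4 kcal/mol at B3LYP/6-31G(d), 16.8 kcal/mol at ωB97X-D/6-311+G(d,p), 17.3 kcal/mol at ωB97X-D/def2-SVP and 16.6 kcal/mol at ωB97M-V/def2-TZVP. Take each level in turn. Going from B3LYP-D3(BJ)/def2-SVP to B3LYP/6-31G(d)//B3LYP-D3(BJ)/def2-SVP, in electronic energy in the gas phase, moves the barrier, counted from the reactant at its lowest located minimum, by 0.5 kcal/mol, which counts as about the same. Going from B3LYP-D3(BJ)/def2-SVP to ωB97X-D/6-311+G(d,p)//B3LYP-D3(BJ)/def2-SVP, in electronic energy in the gas phase, raises the barrier, counted from the reactant at its lowest located minimum, by 1.9 kcal/mol. Going from B3LYP-D3(BJ)/def2-SVP to ωB97X-D/def2-SVP//B3LYP-D3(BJ)/def2-SVP, in electronic energy in the gas phase, raises the barrier, counted from the reactant at its lowest located minimum, by 2.4 kcal/mol.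

Where does the step lead? The path ends with a reaction energy in electronic energy between the minima at the two ends of the path at ωB97M-V/def2-TZVP//B3LYP-D3(BJ)/def2-SVP in the gas phase that comes to 0.3 kcal/mol. The geometry's own level has a reaction energy in electronic energy between the minima at the two ends of the path at B3LYP-D3(BJ)/def2-SVP in the gas phase that comes to -0.3 kcal/mol. The separate molecules show a reaction energy in electronic energy between the separate, relaxed molecules of the two sides at ωB97M-V/def2-TZVP//B3LYP-D3(BJ)/def2-SVP in the gas phase that comes to 0.0 kcal/mol. The blind forecast of 0.5 kcal/mol for the reaction energy in electronic energy between the separate, relaxed molecules of the two sides at ωB97M-V/def2-TZVP//B3LYP-D3(BJ)/def2-SVP in the gas phase came out 0.5 kcal/mol too high, which counts as a hit.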